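The bonds at stake in `CC/[CH:1]=[N+:3](/C)[CH2-:5].CCO[C:9]#[CH:8]>>CCO[C:9]1=[CH:8][CH2:5][N:3](C)[C@@H:1]1CC` are C1-C9 and C5-C8, the two that form, and no bond is drawn as breaking. C1-N3 drops to a single bond, and C9-C8, drawn as a triple bond on the left, stands as a double bond on the right. As drawn, from left to right, this step is a 1,3-dipolar cycloaddition of an azomethine ylide to an alkyne. C1 carries an ethyl group, N3 a methyl group and C9 an ethoxy group, and all three stay on these atoms. In the reactant N3 has a formal positive charge and C5 a formal negative one, and the product has neither. The product holds a five-membered ring of C1, N3, C5, C8 and C9. At the transition state the reacting atoms form a ring of five atoms.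

How high is the saddle point on the way between these two ends? From which zero is that height counted, and what becomes of the number when the kind of energy changes? Does one number deserve the name of the barrier?

For what comes, read every energy as electronic energy at ωB97M-V/def2-TZVP on geometries from B3LYP-D3(BJ)/def2-SVP in the gas phase unless the sentence names something else, and every barrier as measured from the separated molecules. On that convention the calculation gives a 1.3 kcal/mol barrier at ωB97M-V/def2-TZVP//B3LYP-D3(BJ)/def2-SVP in the gas phase, in electronic energy, above the separated molecules. A second starting point lies on the same path, and from it the saddle point carries a 4.5 kcal/mol barrier at ωB97M-V/def2-TZVP//B3LYP-D3(BJ)/def2-SVP in the gas phase, in electronic energy, above the complex of the two partners. Both numbers belong to one structure.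

Now the kind of energy. With zero-point energy the step has a 2.9 kcal/mol barrier at ωB97M-V/def2-TZVP//B3LYP-D3(BJ)/def2-SVP in the gas phase, in electronic energy with zero-point energy, above the separated molecules. For the shift alone, going from electronic energy to electronic energy with zero-point energy at B3LYP-D3(BJ)/def2-SVP in the gas phase raises the barrier, counted from the separated molecules, by 1.6 kcal/mol. Enthalpy comes next, with a 2.3 kcal/mol barrier at ωB97M-V/def2-TZVP//B3LYP-D3(BJ)/def2-SVP in the gas phase, in enthalpy, above the separated molecules. On its shift, going from electronic energy to enthalpy at B3LYP-D3(BJ)/def2-SVP in the gas phase moves the barrier, counted from the separated molecules, by 1.0 kcal/mol, which counts as about the same.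

The activation quantity that enters the rate constant is the difference between the saddle point and the starting point at a given temperature and standard state, all thermal contributions included. Here the step shows a 15.5 kcal/mol barrier at ωB97M-V/def2-TZVP//B3LYP-D3(BJ)/def2-SVP in the gas phase, in free energy (harmonic, 1 atm), above the separated molecules. As for the shift, going from electronic energy to free energy (harmonic, 1 atm) at B3LYP-D3(BJ)/def2-SVP in the gas phase raises the barrier, counted from the separated molecules, by 14.2 kcal/mol. A different treatment of the low modes gives a 16.1 kcal/mol barrier at ωB97M-V/def2-TZVP//B3LYP-D3(BJ)/def2-SVP in the gas phase, in free energy (low modes after Grimme, 1 atm), above the separated molecules. The standard state remains, and the harmonic treatment at its second setting comes to a 13.6 kcal/mol barrier at ωB97M-V/def2-TZVP//B3LYP-D3(BJ)/def2-SVP in the gas phase, in free energy (harmonic, 1 M), above the separated molecules. The low-mode treatment at that setting comes to a 14.2 kcal/mol barrier at ωB97M-V/def2-TZVP//B3LYP-D3(BJ)/def2-SVP in the gas phase, in free energy (low modes after Grimme, 1 M), above the separated molecules.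

The step ends in a -91.6 kcal/mol reaction energy at ωB97M-V/def2-TZVP//B3LYP-D3(BJ)/def2-SVP in the gas phase, in electronic energy, between the minima at the two ends of the path. The same minima show a -88.5 kcal/mol reaction energy at B3LYP-D3(BJ)/def2-SVP in the gas phase, in electronic energy, between the minima at the two ends of the path.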